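Question: how far along its path does the saddle point of this step lie, and where does that place it among steps of the same class?

At the reactant end of the path, before any bond has started to change, there are two separate molecules. The reaction as drawn is `Cl[C:4]#[N+:1][O-:8].[CH2:6]=[O:3]>>Cl[C:4]1=[N:1][O:8][CH2:6][O:3]1`.

As drawn, from left to right, this step is a 1,3-dipolar cycloaddition of a nitrile oxide to a carbonyl group.

The nitrile oxide `Cl[C:4]#[N+:1][O-:8]` has a reacting chain that runs from C4 through N1 to O8. C4 is joined to N1 by a triple bond, and N1 is joined to O8 by a single bond. As drawn, N1 carries a formal positive charge and O8 a formal negative charge. A chlorine atom on C4 is the one substituent on this chain: N1 bears nothing beyond its two neighbours, and O8 is a terminal oxygen. The partner `[CH2:6]=[O:3]` is formaldehyde, with a double bond between C6 and O3. C6 bears two hydrogen atoms, and O3 bears nothing else, so the carbonyl carbon carries no carbon substituent at all.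

Two new bonds link the molecules. C4-O3 forms between the chlorine-bearing carbon of the nitrile oxide and the carbonyl oxygen. O8-C6 forms between the terminal oxygen and the methylene carbon. Each end of the chain thus takes one end of the carbonyl group. In the same step, C4-N1 drops to a double bond and O3-C6 drops to a single bond. The drawn structures show no bond breaking outright, and the chlorine atom stays on C4 and the two hydrogen atoms stay on C6.

The product `Cl[C:4]1=[N:1][O:8][CH2:6][O:3]1` is a neutral molecule with no formal charges. It holds a five-membered ring, which runs C4, N1, O8, C6, O3 and back to C4. Within that ring, C4 bears the chlorine atom and keeps its double bond to N1, and the methylene group C6 stands between the two ring oxygens O8 and O3. At the saddle point, the reacting atoms C4, N1, O8, C6 and O3 form a ring of five atoms.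

Counted from the complex of the two partners, the energies are electronic, at B3LYP-D3(BJ)/def2-SVP in the gas phase; how far a bond has come is measured by the share made of its change in Wiberg bond order from end to end of the path. This step's barrier is 11.5 kcal/mol and its reaction energy -36.9 kcal/mol. At the saddle point C4-O3 measures 2.02 Å (bond order 0.27) and O8-C6 measures 2.12 Å (bond order 0.31). 28%: so far, on the mean, the two forming bonds have come at the saddle point; over 50 steps of the class, computed alike, the median is 30%, and the middle eight tenths run from 27% to 31%: this step lies at the lower edge of that span, within a point of its end. These steps split at their median reaction energy, -28.4 kcal/mol: the more downhill half has its saddle points at a median of 29%, the other half at 31%: in this class the bonds have come less far at the saddle points of the more downhill steps; this step is of the more downhill half. Three classes, computed alike and ordered by their median reaction energies, each with that median and, behind it, the median of how far the bonds have come at its saddle points: 259 steps of the kind a 1,3-dipolar cycloaddition of an azomethine ylide to an alkene: -43.0 kcal/mol, 27%; this step's own class, 50 steps: -28.4 kcal/mol, 30%; 509 steps of the kind a Cope rearrangement: -2.0 kcal/mol, 49%. Within 3 points of the median of this step's class: there lie eight of ten or more of its steps, and so much a next step of the class has to allow for; less far the more downhill that next step is. On the same geometries the more reliable ωB97M-V/def2-TZVP gives this step a reaction energy of -46.3 kcal/mol. At ωB97M-V/def2-TZVP the median reaction energy for this step's class would be about -38 kcal/mol in place of -28.4 kcal/mol. At ωB97M-V/def2-TZVP the median reaction energy for the 1,3-dipolar cycloaddition of an azomethine ylide to an alkene would be about -52 kcal/mol in place of -43.0 kcal/mol.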